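Notes to self on this ring expansion. Start with the drawing, `C[N:9]1C=[N:2][C:7]1(N)[C-:3]=[NH2+:8]>>C[n:9]1c[n:2][c:3]([NH2:8])[c:7]1N`. In the reactant `C[N:9]1C=[N:2][C:7]1(N)[C-:3]=[NH2+:8]` the ring has four members: N9, an unlabelled carbon, N2 and C7. N9 carries a methyl group. C7 carries an amino group and, outside the ring, the carbon C3. C3 is drawn with a negative formal charge and is double-bonded to N8, which holds two hydrogens and the positive formal charge. So, of the two charged atoms, C3 sits directly beside a ring carbon that is bonded to both ring nitrogens.

The product `C[n:9]1c[n:2][c:3]([NH2:8])[c:7]1N` has a ring of five members, with C3 now between N2 and C7 and with neutral amino groups on C3 and on C7. Reading one drawing against the other: C3-N2 forms, C7-N2 breaks, and C3-N8 drops to a single bond. N2 changes partner from C7 to its neighbour C3. At the saddle point the atoms N2, C3 and C7 form a ring of three, and the changing bond to N8 lies outside that ring.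

Questions to keep open. How high is the barrier for this shift of N2? What does the dispersion term do to it? What does a single point at another level on these geometries do to it?

Convention for everything below: the level is B3LYP-D3(BJ)/def2-SVP in the gas phase and the energies are given in electronic energy, unless something else is named; a barrier is counted from the minimum at the reactant end of the path.

Shifts come ahead of the absolute values. On the dispersion term: at B3LYP-D3(BJ)/def2-SVP, in electronic energy, the D3(BJ) dispersion term moves the barrier, counted from the minimum at the reactant end of the path, by 0.6 kcal/mol, which counts as about the same. For the other level, set against B3LYP-D3(BJ)/def2-SVP, M06-2X/def2-TZVP//B3LYP-D3(BJ)/def2-SVP raises the barrier, counted from the minimum at the reactant end of the path, by 6.9 kcal/mol, both in electronic energy in the gas phase.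

Now the barriers themselves: on the geometries optimised at B3LYP-D3(BJ)/def2-SVP, the saddle point's and those of the minima on both sides, the barrier in electronic energy above the minimum at the reactant end of the path in the gas phase comes to 25.3 kcal/mol at B3LYP-D3(BJ)/def2-SVP, 25.9 kcal/mol at B3LYP/def2-SVP and 32.2 kcal/mol at M06-2X/def2-TZVP.

The reaction energies get their own paragraph. For the geometry's own level I have a reaction energy of -78.0 kcal/mol in electronic energy between the minima at the two ends of the path at B3LYP-D3(BJ)/def2-SVP in the gas phase. With the dispersion term left out the single points give a reaction energy of -78.6 kcal/mol in electronic energy between the minima at the two ends of the path at B3LYP/def2-SVP//B3LYP-D3(BJ)/def2-SVP in the gas phase. The remaining level yields a reaction energy of -77.0 kcal/mol in electronic energy between the minima at the two ends of the path at M06-2X/def2-TZVP//B3LYP-D3(BJ)/def2-SVP in the gas phase.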